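`C/[N:2]=[N+:5](\C)[N-:7]C.[CH:3]#[CH:1]`

Student: What does putting a methoxycarbonyl group in place of the methyl group on N7 do to the addition of ethyne?

Tutor: Begin with the ring of five atoms in which the bonds change: N2, N5 and N7 of the nitrogen chain, and C3 and C1 of the alkyne. N2-C3 and N7-C1 are the two new bonds, and they close the ring. The two reactions start from `C/[N:2]=[N+:5](\C)[N-:7]C` in the methyl member and `C/[N:2]=[N+:5](\C)[N-:7]C(=O)OC` in the methoxycarbonyl member, each with `[CH:3]#[CH:1]` as its partner. N2 and N5 carry a methyl group in both. The one difference sits on N7 itself, an atom that gains a bond in this step.

That leaves several questions open. How high is the barrier in each member? How far has each new bond come at the transition state? Where does the charge sit on the reacting atoms?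

Take the barrier to begin with. The level is ωB97M-V/def2-TZVP//B3LYP-D3(BJ)/def2-SVP in the gas phase and the energies are given in electronic energy, unless something else is named; a barrier is counted from the separated molecules. In the calculation, from the methyl member to the methoxycarbonyl member the barrier in electronic energy above the separated molecules at ωB97M-V/def2-TZVP//B3LYP-D3(BJ)/def2-SVP in the gas phase goes down by 7.1 kcal/mol, from 18.8 kcal/mol to 11.7 kcal/mol. Recomputed on the same structures, the barrier in electronic energy above the separated molecules at B3LYP-D3(BJ)/def2-SVP in the gas phase for the methoxycarbonyl member, 6.7 kcal/mol, is lower than that for the methyl member, 14.6 kcal/mol.

Now the transition states. By bond order is meant the Wiberg bond order in the IAO basis, by charge the IAO charge, at B3LYP-D3(BJ)/def2-SVP. N7-C1 is the bond that starts from the changed atom, and N2-C3 closes at the other end of the chain. How do the two stand in each member? At the transition state of the methyl member, N2-C3 and N7-C1 are about equally far along, and N2-C3 and N7-C1 are about equally far along at the transition state of the methoxycarbonyl member. As for the place on the path, the transition state is early in both members. Across the pair, the two members are about the same in the share of its change in bond order that N2-C3 has made, the share of its change in bond order that N7-C1 has made and the charge on C3, all at the transition state.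

Where does the step end? For the finished ring, the reaction energy in electronic energy between the separate, relaxed molecules of the two sides at ωB97M-V/def2-TZVP//B3LYP-D3(BJ)/def2-SVP in the gas phase for the methyl member, -53.9 kcal/mol, is higher than that for the methoxycarbonyl member, -62.9 kcal/mol.

Back at the transition state, the charges remain. Begin with the atom that carries the change: the charge on N7 at the transition state of the methoxycarbonyl member, -0.27 e, is more negative than that at the transition state of the methyl member, -0.24 e. At the other end of the chain, the charge on N2 at the transition state of the methyl member, -0.24 e, is more negative than that at the transition state of the methoxycarbonyl member, -0.19 e. On the alkyne carbon that meets N7, the charge on C1 at the transition state of the methyl member, -0.23 e, is more negative than that at the transition state of the methoxycarbonyl member, -0.17 e.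

Does the charge on C1 at the transition state go with the barrier in this pair?

In this pair the lower barrier in electronic energy above the separated molecules at ωB97M-V/def2-TZVP//B3LYP-D3(BJ)/def2-SVP in the gas phase goes with the less negative charge on C1 at the transition state.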